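`[N-:5]=[N+:1]=[O:8].CC(=O)O[C:4]1=[CH:6]CCC1`

Five atoms carry the whole change: O8, N1 and N5 of `[N-:5]=[N+:1]=[O:8]`, and C4 and C6 of `CC(=O)O[C:4]1=[CH:6]CCC1`. At the saddle point these reacting atoms form a ring of five.

What does each end of the three-atom chain find? O8 meets C6, the ring carbon that bears a hydrogen, and N5 meets C4, the ring carbon that bears the acetoxy group. O8-C6 forms and N5-C4 forms. Two bonds form and none breaks.

What happens to the bond between the two carbons? C6-C4 is drawn double in the alkene and, like the N1-O8 double bond of the chain, drops to a single bond in the product `CC(=O)O[C@:4]12CCC[C@H:6]1[O:8][N:1]=[N:5]2`. There the new heterocycle shares the edge between C4 and C6 with the carbocycle, so the product is bicyclic, with N1 held between O8 and N5.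

Where do the geometries come from? The saddle point and the minima on both sides were optimised at B3LYP-D3(BJ)/def2-SVP, and every other level is a single point on those structures. How high is the barrier, then, and how does its value depend on the level that is asked? An energy needs its convention, and what follows is electronic energy at B3LYP-D3(BJ)/def2-SVP in the gas phase wherever nothing else is named, with each barrier counted from the separated molecules.

The shifts are told ahead of the barriers, one level after another. What does the Minnesota level do to the barrier? In the calculation, set against B3LYP-D3(BJ)/def2-SVP, M06-2X/6-311+G(d,p)//B3LYP-D3(BJ)/def2-SVP raises the barrier, counted from the separated molecules, by 3.9 kcal/mol, both in electronic energy in the gas phase.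

What of the two range-separated levels? For the first, set against B3LYP-D3(BJ)/def2-SVP, ωB97M-V/def2-TZVP//B3LYP-D3(BJ)/def2-SVP raises the barrier, counted from the separated molecules, by 5.0 kcal/mol, both in electronic energy in the gas phase. For the other, set against B3LYP-D3(BJ)/def2-SVP, ωB97X-D/6-311+G(d,p)//B3LYP-D3(BJ)/def2-SVP raises the barrier, counted from the separated molecules, by 5.1 kcal/mol, both in electronic energy in the gas phase.

Which barriers stand behind these shifts? In the same order of levels, the barrier in electronic energy above the separated molecules in the gas phase, always with the saddle point and the minima on both sides as optimised at B3LYP-D3(BJ)/def2-SVP, comes to 23.0 kcal/mol at B3LYP-D3(BJ)/def2-SVP, 26.9 kcal/mol at M06-2X/6-311+G(d,p), 28.0 kcal/mol at ωB97M-V/def2-TZVP and 28.1 kcal/mol at ωB97X-D/6-311+G(d,p).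

What does the ring closure give back? At the geometry's own level the computed value is a -11.8 kcal/mol reaction energy in electronic energy between the separate, relaxed molecules of the two sides at B3LYP-D3(BJ)/def2-SVP in the gas phase. The next single point yields a -18.7 kcal/mol reaction energy in electronic energy between the separate, relaxed molecules of the two sides at M06-2X/6-311+G(d,p)//B3LYP-D3(BJ)/def2-SVP in the gas phase. Then comes a -17.8 kcal/mol reaction energy in electronic energy between the separate, relaxed molecules of the two sides at ωB97M-V/def2-TZVP//B3LYP-D3(BJ)/def2-SVP in the gas phase. The series closes with a -15.5 kcal/mol reaction energy in electronic energy between the separate, relaxed molecules of the two sides at ωB97X-D/6-311+G(d,p)//B3LYP-D3(BJ)/def2-SVP in the gas phase.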